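What barrier does the step `C[CH:7]([NH:5][NH:1]N)[CH3:3]>>C[CH-:7]/[NH+:5]=[N:1]/N.[CH4:3]` have at two levels of theory, where does it stand in its class, and what is to be allowed for on a next step of that class? C3-H1 has to be made, and C7-C3 and N1-H1 have to be broken. A carbon-hydrogen bond forms, a carbon-carbon bond breaks, a hydrogen-nitrogen bond breaks and a nitrogen-nitrogen single bond becomes a double bond: this pattern the step shares with the other members of its class, steps that start from one molecule, all from a public data set, all recomputed alike. In the steps of one class the same bonds change and the same ones share an atom; the members have at most 10 non-hydrogen atoms. The reactant `C[CH:7]([CH3:3])[NH:5][NH:1]N` is one open-chain molecule with three nitrogens in a row: N5, N1 and a terminal amino nitrogen. C7 stands on N5 and carries one hydrogen, an unlabelled methyl group and the methyl carbon C3, which makes the carbon end an isopropyl group. N5 carries one hydrogen, and H1 is the sole hydrogen on N1. H1 passes from N1 to C3, and C3 parts from C7: C3, with its three original hydrogens and the former H1, is the methane `C`. The other product, `C[CH-:7]/[NH+:5]=[N:1]/N`, is a chain of two carbons and three nitrogens. New in it is the double bond drawn between N5 and N1. C7 now bears a formal negative charge, N5 bears a formal positive charge, and N1 bears no hydrogen. Geometries from B3LYP-D3(BJ)/def2-SVP; on them electronic energies in the gas phase, barriers from the minimum at the reactant end of the path. This step's barrier is 68.4 kcal/mol at B3LYP-D3(BJ)/def2-SVP and 76.0 kcal/mol at ωB97M-V/def2-TZVP: it moves by +7.6 kcal/mol. Of its class 57 steps are computed alike: for them that move has a median of +7.3 kcal/mol, and eight of ten lie between +5.9 kcal/mol and +8.8 kcal/mol: this step lies inside that span. A next step of this class computed alike: its barrier at B3LYP-D3(BJ)/def2-SVP plus the class's median, give or take 1.5 kcal/mol, is what to expect at ωB97M-V/def2-TZVP: it held in eight of ten or more of these steps. Left as it stands, this step's 68.4 kcal/mol at B3LYP-D3(BJ)/def2-SVP lies 7.6 kcal/mol from its barrier at ωB97M-V/def2-TZVP; the class's median added gives a sum of 75.7 kcal/mol, 0.3 kcal/mol away: within the allowance. This step belongs to the 57 steps counted.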